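`CC(=O)c1ccc(/[CH:3]=[CH:2]\[CH2:4][SiH3:1])cc1`

A para-acetylphenyl group sits on C3 and a silyl group on C4 in the step drawn as `CC(=O)c1ccc(/[CH:3]=[CH:2]\[CH2:4][SiH3:1])cc1>>CC(=O)c1ccc([C@H:3]([CH:2]=[CH2:4])[SiH3:1])cc1`. As drawn, from left to right, this step is a 1,3-silyl shift of an allylsilane.

The reactant carries a chain of three carbons, running from C3 through C2 to C4. C3 and C2 each bear one hydrogen and share the double bond of the chain; across that double bond the aryl group on C3 and the methylene carbon C4 stand cis as drawn. C4 bears two hydrogens, and its fourth bond goes to Si1. Si1 bears three hydrogens and has C4 as its only carbon neighbour. The aryl group is a benzene ring with C3 on one ring carbon and an acetyl group on the ring carbon para to it.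

Between the labelled atoms, Si1-C4 breaks and Si1-C3 forms, so the silyl group ends up at the opposite end of the chain. C2-C3 drops to a single bond, and C4-C2 rises to a double bond. C2 bears no silicon on either side of the arrow. No hydrogen changes its place as drawn, and the benzene ring and the acetyl group appear unchanged on both sides.

New in the product are the bond from silicon to C3 and a terminal double bond between C2 and C4. C3 now bears the silyl group, the aryl group, C2 and one hydrogen, and it is a stereocentre, drawn as a single configuration.

Barriers from the reactant at its lowest located minimum, in electronic energy, in the gas phase, on geometries optimised at B3LYP-D3(BJ)/def2-SVP. This step's barrier is 47.5 kcal/mol at B3LYP-D3(BJ)/def2-SVP and 46.0 kcal/mol at B3LYP-D3(BJ)/def2-TZVP: it moves by -1.5 kcal/mol. Its class, 138 steps computed alike, has a median of -1.3 kcal/mol for that change, with eight of ten from -1.6 kcal/mol to -0.9 kcal/mol: this step lies inside that span. What to allow for on a next step of this class computed alike: 0.4 kcal/mol around the barrier at B3LYP-D3(BJ)/def2-SVP with the class's median added, as in eight of ten or more of these steps. On this step itself 47.5 kcal/mol with the median added gives 46.2 kcal/mol, 0.2 kcal/mol from the 46.0 kcal/mol at B3LYP-D3(BJ)/def2-TZVP: within that allowance; without the median added the miss is 1.5 kcal/mol; this step is itself among the 138 steps counted.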